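I make molecules, so I read the drawing first. In `[CH:8]#[N+:5][CH2-:3]`, C8 carries one hydrogen and is triply bonded to N5, the atom with the formal plus charge. On the other side of N5 sits C3, a methylene end with the formal minus charge. The partner, `COC(=O)O[C:1]1=[CH:6]CCCC1`, is a cyclohexene. C1, one end of its double bond, carries a methyl carbonate group, joined through oxygen, and C6, the other end, carries one hydrogen. The other four ring carbons are plain methylenes, and none of them takes part in the change.

The drawn product is `COC(=O)O[C@:1]12CCCC[C@H:6]1[CH:8]=[N:5][CH2:3]2`. It has a five-membered ring, holding the nitrogen and a carbon-nitrogen double bond, fused to the six-membered ring. C1 keeps the carbonate group and C6 keeps its hydrogen, and these two atoms become the ring-fusion carbons. C3 ends as a ring methylene between N5 and C1.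

The step drawn here, read from left to right, is a 1,3-dipolar cycloaddition of a nitrile ylide to an alkene.

Two bonds form: C8-C6 and C3-C1. C6-C1 drops to a single bond, and C8-N5 drops from a triple to a double bond. Put in bench terms, the carbon with the carbonate group takes the methylene end, and the ring carbon with the hydrogen takes the carbon that carries the hydrogen on the other partner.

The setting, unless another is named: electronic energy, B3LYP-D3(BJ)/def2-SVP, the gas phase, with a barrier measured from the complex of the two partners. By bond order is meant the Wiberg bond order in the IAO basis.

The atoms to look at are C8 with C6, and C3 with C1. 1% of the way along the stretch of the path in which the bonds change, the electronic energy at B3LYP-D3(BJ)/def2-SVP in the gas phase lies 9.4 kcal/mol above the complex of the two partners; C8-C6 measures 2.67 Å (bond order 0.06), C3-C1 measures 2.75 Å (0.05).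

Do the two new bonds form in one go, or one after the other? Along the path C8-C6 and C3-C1 change together.

Where does the transition state lie? The transition state comes at 34% of the stretch of the path in which the bonds change. Judged by how far the bond changes have come at the transition state, 27% on average (under 40% early, over 60% late), the transition state is early; the per cent of the stretch says where it lies on the way, which is another measure.

Which of the two new bonds has come further at the transition state? At the transition state, C8-C6 and C3-C1 are about equally far along. Here are the same two pairs of atoms, C8 with C6 and C3 with C1, at that place. 34% of the way along the stretch of the path in which the bonds change, the electronic energy at B3LYP-D3(BJ)/def2-SVP in the gas phase lies 16.0 kcal/mol above the complex of the two partners; C8-C6 measures 2.35 Å (bond order 0.28), C3-C1 measures 2.42 Å (0.26).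

The calculation puts the top of the climb at a 16.0 kcal/mol barrier at B3LYP-D3(BJ)/def2-SVP in the gas phase, in electronic energy, above the complex of the two partners. Recomputed on that geometry, the climb stands at a 17.1 kcal/mol barrier at ωB97M-V/def2-TZVP//B3LYP-D3(BJ)/def2-SVP in the gas phase, in electronic energy, above the complex of the two partners.

The path goes on beyond the point at 34% of the stretch of the path in which the bonds change: the energy there is still 77.7 kcal/mol above the minimum at the product end of the path. The whole step has a reaction energy of -61.7 kcal/mol at B3LYP-D3(BJ)/def2-SVP in the gas phase, in electronic energy, between the minima at the two ends of the path. This step's reaction energy is better taken from ωB97M-V/def2-TZVP, which on the same geometries gives -69.7 kcal/mol.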